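`C/[CH:3]=[S+:6]/[O-:7].CO[C:4]#[CH:8]`

The ring of atoms in which the bonds change counts five members at the saddle point, C3, S6 and O7 from one partner and C4 and C8 from the other, in the reaction `C/[CH:3]=[S+:6]/[O-:7].CO[C:4]#[CH:8]>>CO[C:4]1=[CH:8][C@H:3](C)[S:6][O:7]1`. The reacting part of one partner, `C/[CH:3]=[S+:6]/[O-:7]`, is a chain of carbon, sulfur and oxygen. C3 carries a methyl group and one hydrogen and is drawn with a double bond to S6. S6 bears a formal positive charge and has a single bond to O7, which bears a formal negative charge. The two ends of this chain are C3 and O7, with S6 between them. The other partner, `CO[C:4]#[CH:8]`, offers a triple bond between C4 and C8. C4 carries a methoxy group through its oxygen, and C8 carries one hydrogen. The labels pair the ends: C3 meets C8 and O7 meets C4, so the carbon with the methoxy group ends up bonded to two oxygens. Two bonds form in this step, C3-C8 and O7-C4. C3-S6 drops to a single bond. C8-C4 drops from a triple to a double bond. The drawn product, `CO[C:4]1=[CH:8][C@H:3](C)[S:6][O:7]1`, is a five-membered ring with no formal charges, and its atoms run C3, C8, C4, O7, S6 and back to C3. C3 now has four different neighbours, the methyl group, one hydrogen, S6 and C8, and the product is drawn with one configuration at that centre. C4 keeps its methoxy group, C8 keeps its hydrogen, and the double bond of the ring lies between these two atoms. S6 is bonded to C3 and O7 on both sides of the arrow.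

Each number in a solvent rests on single points at the gas-phase geometries, in electronic energy at B3LYP-D3(BJ)/def2-SVP, and is set against the gas phase; the barrier is counted from the complex of the two partners; up to 0.5 kcal/mol counts as about the same. The calculation gives this step a barrier of 13.6 kcal/mol in the gas phase. With the conductor-like model, acetonitrile lowers the barrier by 0.4 kcal/mol; toluene lowers it by 0.1 kcal/mol: both count as about the same as in the gas phase. With SMD, acetonitrile lowers the barrier by 0.6 kcal/mol; toluene lowers it by 0.6 kcal/mol. The conductor-like model and SMD lie within 0.5 kcal/mol of each other in the barrier, for each solvent. By charge is meant the IAO charge. The labelled atoms are the carbons C3, C4 and C8, the sulfur S6 and the oxygen O7; at them C3-C8 and O7-C4 form, C3-S6 drops to a single bond, C8-C4 drops from a triple to a double bond, and S6-O7 is drawn single on both sides. The labelled atoms bear 0.30 e less charge, whatever its sign, at the transition state than at the reactant end of the path. Of every 100 steps computed alike whose labelled atoms bear over 0.10 e less charge, signs aside, at the transition state, acetonitrile in the conductor-like model lowers the barrier in 31, leaves it about the same in 36 and raises it in 33: this step is one of the 36 with about the same barrier; in SMD acetonitrile lowers this step's barrier. This step's gas-phase barrier is better taken from ωB97M-V/def2-TZVP, which on the same geometries gives 22.6 kcal/mol.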